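`CC(C)[N:2]=[N+:6]=[N-:5].C/[CH:4]=[CH:3]/C=O>>CC(C)[N:2]1[N:6]=[N:5][C@@H:3](C=O)[C@@H:4]1C`

`C=CC[N:2]=[N+:6]=[N-:5].C/[CH:4]=[CH:3]/C=O>>C=CC[N:2]1[N:6]=[N:5][C@H:3](C=O)[C@H:4]1C`

The pair shown is made of two reactions of a single class: from left to right as drawn, a 1,3-dipolar cycloaddition of an azide to an alkene each time.

The isopropyl member and the allyl member share one left-hand partner, the aldehyde `C/[CH:4]=[CH:3]/C=O`, with a carbon-carbon double bond between C3 and C4. C3 carries the aldehyde group and C4 carries the methyl group. The other left-hand partner is an azide with a chain of three nitrogens, N2, N6 and N5: `CC(C)[N:2]=[N+:6]=[N-:5]` in the isopropyl member and `C=CC[N:2]=[N+:6]=[N-:5]` in the allyl member. The right-hand side of each reaction is a single molecule: `CC(C)[N:2]1[N:6]=[N:5][C@@H:3](C=O)[C@@H:4]1C` for the isopropyl member and `C=CC[N:2]1[N:6]=[N:5][C@H:3](C=O)[C@H:4]1C` for the allyl member. Each of these holds a ring of five atoms, running N2, N6, N5, C3, C4 and back to N2. Two bonds stand on the right-hand side that the left-hand side does not have: N2-C4 and N5-C3. As drawn, no bond breaks outright. C4-C3 drops to a single bond, and N2-N6 drops to a single bond. The charges drawn on N6 and N5 are gone. The one group that is changed is the group on N2: isopropyl in the isopropyl member, allyl in the allyl member. On the left-hand side it sits on N2 at the end of the azide chain, and on the right-hand side it sits on N2 in the ring, so on both sides it stands directly on an atom whose bonds change.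

Lower means more negative or less positive, and a lower member is named only where the two differ by more than 1.0 kcal/mol; the same structures, those optimised at B3LYP-D3(BJ)/def2-SVP, are used at both levels; a reaction energy is, for both members, the difference between the separate, relaxed molecules of the two sides, left-hand side subtracted from right-hand side; the four reaction energies are electronic energies, computed for the gas phase.

At B3LYP-D3(BJ)/def2-SVP the reaction energy of the isopropyl member is -23.4 kcal/mol and that of the allyl member -24.8 kcal/mol, so that the allyl member lies 1.4 kcal/mol lower.

Taken at ωB97M-V/def2-TZVP, the reaction energy is -26.5 kcal/mol in the isopropyl member's case and -27.9 kcal/mol in the allyl member's: the allyl member is lower in reaction energy by 1.4 kcal/mol.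

On paper, the allyl member's reaction forwards and the isopropyl member's backwards add up to an exchange, whose energy is the allyl member's reaction energy less the isopropyl member's.

Putting ωB97M-V/def2-TZVP in place of B3LYP-D3(BJ)/def2-SVP shifts the isopropyl member's reaction energy by -3.1 kcal/mol and the allyl member's by -3.1 kcal/mol; the difference is -1.4 kcal/mol both times: unchanged to the tenth.

For 490 pairs from 505 reactions of the class, the median sizes are 2.9 kcal/mol for the shift of a reaction energy and 0.4 kcal/mol for the change of a difference; in eight pairs out of ten the change stays at 0.9 kcal/mol or less; a lower member can be named at B3LYP-D3(BJ)/def2-SVP in 350 pairs: at ωB97M-V/def2-TZVP the same member is lower in 297, the other in 3, and the call is too close in 50; that count includes this pair.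

If the pair is a new one of this class, no correction is applied: the difference at B3LYP-D3(BJ)/def2-SVP is taken over at ωB97M-V/def2-TZVP, and eight times out of ten that misses by 0.9 kcal/mol or less; in 297 of the 350 ranked pairs the lower member stays the same; one reaction energy alone shifts by 2.9 kcal/mol in the median, at least double the 0.4 kcal/mol of a difference; whether either level is right in itself, these counts do not say.

The rule holds exactly here: the difference is the same to the tenth at both settings; the allyl member stays the lower member, at B3LYP-D3(BJ)/def2-SVP and at ωB97M-V/def2-TZVP.

How often such an estimate holds was counted on some computed cases of the class; for further cases it may hold less often.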